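Note to self, the bonds to make and break in `C/[CH:8]=[CH:4]\C.C/[CH:3]=[N:6]\N>>C/[C-:3]=[N+:6](\N)[CH:8](C)[CH2:4]C`: H3-C4 and N6-C8 form, C3-H3 breaks. C8-C4, the double bond of `C/[CH:8]=[CH:4]\C`, drops to a single bond. So two bonds form and one breaks, and H3 moves from C3 over to C4 while N6 picks up C8 as a new neighbour. Reading the other partner, `C/[CH:3]=[N:6]\N`: C3 carries a methyl group, H3 and the double bond to N6, and N6 carries an amino group. On the product side C3 has lost H3 and bears a formal negative charge, while N6 is bonded to C3, C8 and the amino nitrogen and bears a formal positive charge. C8 and C4 each keep their methyl group.

Open questions for this step: how high is its saddle point, and how far does that number differ from level to level? The saddle point and the minima on both sides were optimised at B3LYP-D3(BJ)/def2-SVP in gas phase, and every other level below is a single point on those structures. Unless something else is named, an energy here is an electronic energy at B3LYP-D3(BJ)/def2-SVP in the gas phase, and a barrier is counted from the separated molecules. For the geometry's own level, the step has a barrier of 45.6 kcal/mol in electronic energy above the separated molecules at B3LYP-D3(BJ)/def2-SVP in the gas phase.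

Start with the dispersion term. Take it off and the calculation has a barrier of 51.3 kcal/mol in electronic energy above the separated molecules at B3LYP/def2-SVP//B3LYP-D3(BJ)/def2-SVP in the gas phase. At B3LYP-D3(BJ)/def2-SVP, in electronic energy, the D3(BJ) dispersion term lowers the barrier, counted from the separated molecules, by 5.7 kcal/mol.

Two levels remain, each with another functional and another basis set. What does each give for this saddle point? The first single point comes out at a barrier of 52.4 kcal/mol in electronic energy above the separated molecules at M06-2X/def2-TZVP//B3LYP-D3(BJ)/def2-SVP in the gas phase. In electronic energy in the gas phase, the change from B3LYP-D3(BJ)/def2-SVP to M06-2X/def2-TZVP//B3LYP-D3(BJ)/def2-SVP raises the barrier, counted from the separated molecules, by 6.9 kcal/mol. The second yields a barrier of 52.0 kcal/mol in electronic energy above the separated molecules at ωB97M-V/def2-TZVP//B3LYP-D3(BJ)/def2-SVP in the gas phase. In electronic energy in the gas phase, the change from B3LYP-D3(BJ)/def2-SVP to ωB97M-V/def2-TZVP//B3LYP-D3(BJ)/def2-SVP raises the barrier, counted from the separated molecules, by 6.4 kcal/mol.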